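Read the groups on the reacting atoms straight off the drawing: `N#C[C:9]#[N+:5][O-:6].O=C1C=CC(=O)[CH:2]=[C:7]1Br>>N#C[C:9]1=[N:5][O:6][C@H:2]2C(=O)C=CC(=O)[C@@:7]12Br`. As drawn, from left to right, this step is a 1,3-dipolar cycloaddition of a nitrile oxide to an alkene. The nitrile oxide carbon C9 carries a cyano group, its neighbour N5 carries the formal plus charge, and O6 carries the formal minus charge. The alkene partner is a bromoquinone: a six-membered ring holding two ketone carbonyls and two carbon-carbon double bonds. The double bond that reacts is C7-C2. C7 carries the bromine and C2 a hydrogen, and each of these two carbons is bonded to a carbonyl carbon. On the product side, C9-C7 is a new bond to the carbon with the bromine, and O6-C2 is a new bond to the carbon with the hydrogen. C7-C2 drops to a single bond, and the triple bond C9-N5 drops to a double bond. At the saddle point the reacting atoms C9, N5, O6, C2 and C7 form a ring of five atoms. The product has two rings sharing C7-C2, and neither N5 nor O6 carries a formal charge. As its zero a barrier has the separated molecules; no structure was relaxed in a solvent model: each such model acts on the gas-phase geometries as they are; all barriers rest on electronic energies from B3LYP-D3(BJ)/def2-SVP. For this step a barrier of 12.4 kcal/mol in the gas phase stands beside one of 12.8 kcal/mol in a conductor-like polarizable continuum model of toluene: the change of medium shifts the barrier by +0.4 kcal/mol. Taking the 1,540 counted steps of the class together, the shift of the barrier has +0.9 kcal/mol as its median and +0.5 kcal/mol to +1.5 kcal/mol as the span of eight in ten; this step is one of the counted; it lies below that span. For a further step that belongs to this class, the estimate of the barrier in the conductor-like model of toluene is the value in the gas phase plus 0.9 kcal/mol; that estimate has a margin of 0.6 kcal/mol, the farthest that the span runs from its median; no error of a continuum model is in that margin, only the spread of the shift; with 0.6 kcal/mol of margin on 0.9 kcal/mol, eight cases of ten share the sign of the shift, while its size runs from +0.5 kcal/mol to +1.5 kcal/mol. Taking this step as the case, 12.4 kcal/mol plus 0.9 kcal/mol is 13.3 kcal/mol; the barrier computed in the conductor-like model of toluene is 12.8 kcal/mol, and that leaves 0.5 kcal/mol, inside the margin; without the 0.9 kcal/mol of the rule the gap is 0.4 kcal/mol, the smaller of the two: here the 0.9 kcal/mol takes the estimate further off; a step past the span's end nearer the median may still be inside the margin, which goes by the longer side.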